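`C[C:1](=O)[O:3]/[C:6](C)=[CH:9]\[C:5](C(F)F)=[O:8]`

We have one bond to make and one to break: O8-C1 forms and O3-C1 breaks. The acetyl group on O3 of `C[C:1](=O)[O:3]/[C:6](C)=[CH:9]\[C:5](=[O:8])C(F)F` has to move across to O8, and the result is `C[C:6](=[O:3])/[CH:9]=[C:5](\[O:8][C:1](C)=O)C(F)F`. The chain between the two oxygens changes as well. C5-C9 rises to a double bond, C6-O3 rises to a double bond, O8-C5 drops to a single bond and C9-C6 drops to a single bond. The difluoromethyl group stays on C5 and the methyl group stays on C6.

We look for one saddle point between these two structures. It and the minima on both sides are optimised at B3LYP-D3(BJ)/def2-SVP in the gas phase, and every other level on our board is a single point on those geometries. So what do we want to know? How high is the barrier for this transfer at the level that produced the geometries? What do the other levels give for the same saddle point? What reaction energy does each level give? And how far does each of those barriers stand from the first one?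

For the whole board, energies are given in electronic energy at B3LYP-D3(BJ)/def2-SVP in the gas phase, unless something else is named, and a barrier is counted from the reactant at its lowest located minimum. The calculation starts us off with a barrier in electronic energy above the reactant at its lowest located minimum at B3LYP-D3(BJ)/def2-SVP in the gas phase that comes to 13.1 kcal/mol. For the next name on the board it gives a barrier in electronic energy above the reactant at its lowest located minimum at B3LYP/def2-SVP//B3LYP-D3(BJ)/def2-SVP in the gas phase that comes to 13.2 kcal/mol. The third name brings a barrier in electronic energy above the reactant at its lowest located minimum at M06-2X/6-31G(d)//B3LYP-D3(BJ)/def2-SVP in the gas phase that comes to 17.3 kcal/mol. The fourth name brings a barrier in electronic energy above the reactant at its lowest located minimum at ωB97X-D/def2-TZVP//B3LYP-D3(BJ)/def2-SVP in the gas phase that comes to 16.2 kcal/mol.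

Now the reaction energies, with `CC(=O)O/C(C)=C\C(=O)C(F)F` on one side and `CC(=O)/C=C(\OC(C)=O)C(F)F` on the other. Computed in the same order, the row opens with a reaction energy of 0.6 kcal/mol in electronic energy between the separate, relaxed molecules of the two sides at B3LYP-D3(BJ)/def2-SVP in the gas phase. Beside it stands a reaction energy of 0.5 kcal/mol in electronic energy between the separate, relaxed molecules of the two sides at B3LYP/def2-SVP//B3LYP-D3(BJ)/def2-SVP in the gas phase. Then comes a reaction energy of -0.1 kcal/mol in electronic energy between the separate, relaxed molecules of the two sides at M06-2X/6-31G(d)//B3LYP-D3(BJ)/def2-SVP in the gas phase. We close the row with a reaction energy of 0.6 kcal/mol in electronic energy between the separate, relaxed molecules of the two sides at ωB97X-D/def2-TZVP//B3LYP-D3(BJ)/def2-SVP in the gas phase.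

Now we return to the barriers and take the single points one at a time, in the same order of names. For the first of them, set against B3LYP-D3(BJ)/def2-SVP, B3LYP/def2-SVP//B3LYP-D3(BJ)/def2-SVP moves the barrier, counted from the reactant at its lowest located minimum, by 0.1 kcal/mol, which counts as about the same, both in electronic energy in the gas phase. For the second, set against B3LYP-D3(BJ)/def2-SVP, M06-2X/6-31G(d)//B3LYP-D3(BJ)/def2-SVP raises the barrier, counted from the reactant at its lowest located minimum, by 4.1 kcal/mol, both in electronic energy in the gas phase. And for the third, set against B3LYP-D3(BJ)/def2-SVP, ωB97X-D/def2-TZVP//B3LYP-D3(BJ)/def2-SVP raises the barrier, counted from the reactant at its lowest located minimum, by 3.1 kcal/mol, both in electronic energy in the gas phase.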